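`C/[N+:1]([CH2-:3])=[CH:4]/c1ccc([N+](=O)[O-])cc1.C[C:8]#[CH:6]>>C[N:1]1[CH2:3][C:8](C)=[CH:6][C@H:4]1c1ccc([N+](=O)[O-])cc1`

`C/[N+:1]([CH2-:3])=[CH:4]/c1ccc(F)cc1.C[C:8]#[CH:6]>>C[N:1]1[CH2:3][C:8](C)=[CH:6][C@@H:4]1c1ccc(F)cc1`

The pair shown is made of two reactions of a single class: each time, from left to right as drawn, a 1,3-dipolar cycloaddition of an azomethine ylide to an alkyne.

Same in both the 4-nitrophenyl member and the 4-fluorophenyl member: two molecules on the left-hand side, one on the right-hand side. One molecule on the left is the azomethine ylide, an open chain of C3, N1 and C4. N1 carries a methyl group and a formal positive charge, C3 is a methylene end with a formal negative charge, and C4 has one hydrogen, a double bond to N1 and the aryl ring. The other is propyne: C8 carries the methyl group and C6 is the terminal carbon with its hydrogen. The right-hand side is a single molecule with a five-membered ring of N1, C3, C8, C6 and C4.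

Two bonds form: C4-C6 and C3-C8. C4-N1, double on the left, drops to a single bond. C6-C8, triple on the left, is a double bond on the right, inside the ring. The formal charges on N1 and C3 are gone.

One group differs. The 4-nitrophenyl member has a nitro group and the 4-fluorophenyl member a fluorine atom, at the ring position opposite the carbon bonded to C4. The aryl ring stands on C4 on both sides. The changed group sits on no atom whose bonds change and next to none: it is further off, with the aryl ring between it and C4.

Reaction energies are ranked with their signs, the more negative being the lower, and not ranked at 1.0 kcal/mol or less apart; structures are not part of the comparison: reactants and products are those optimised at B3LYP-D3(BJ)/def2-SVP for both levels; the four reaction energies are electronic energies, computed for the gas phase; both reaction energies are defined alike: the difference between the separate, relaxed molecules of the two sides, with the left-hand side subtracted.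

At B3LYP-D3(BJ)/def2-SVP the reaction energy of the 4-nitrophenyl member is -77.0 kcal/mol and that of the 4-fluorophenyl member -80.6 kcal/mol; the difference comes to 3.6 kcal/mol, and the lower value belongs to the 4-fluorophenyl member.

For the reaction energy at ωB97M-V/def2-TZVP the calculation returns -82.5 kcal/mol for the 4-nitrophenyl member and -85.0 kcal/mol for the 4-fluorophenyl member: a difference of 2.5 kcal/mol, and the 4-fluorophenyl member lies lower.

Run the 4-fluorophenyl member's reaction forwards and the 4-nitrophenyl member's backwards, on paper: the energy of that exchange is the 4-fluorophenyl member's reaction energy less the 4-nitrophenyl member's.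

The shifts from B3LYP-D3(BJ)/def2-SVP to ωB97M-V/def2-TZVP are -5.5 kcal/mol (the 4-nitrophenyl member) and -4.4 kcal/mol (the 4-fluorophenyl member); the difference was -3.6 kcal/mol and becomes -2.5 kcal/mol: a change of 1.1 kcal/mol.

For this class the count runs over 876 pairs, which draw on 582 reactions: a reaction energy shifts by 3.6 kcal/mol in the median, a difference by 0.9 kcal/mol (sizes only); eight in ten differences change by 2.0 kcal/mol at most; a lower member can be named at B3LYP-D3(BJ)/def2-SVP in 763 pairs: at ωB97M-V/def2-TZVP the same member is lower in 737, the other in 1, and the call is too close in 25; this pair was itself counted for the class.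

If a further pair from the class is to be judged, the difference at B3LYP-D3(BJ)/def2-SVP is kept as the estimate at ωB97M-V/def2-TZVP, with 2.0 kcal/mol either way covering eight cases out of ten; in 737 of the 763 ranked pairs the lower member stays the same; a difference changes by 0.9 kcal/mol in the median, a reaction energy on its own shifts by 3.6 kcal/mol: at least twice as much; the accuracy of either level is not what these counts test.

This pair's own difference changes by 1.1 kcal/mol between the two settings, within the rule's 2.0 kcal/mol; the ranking is the same both times: the 4-fluorophenyl member lies lower at B3LYP-D3(BJ)/def2-SVP and at ωB97M-V/def2-TZVP.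

How often such an estimate holds was counted on some computed cases of the class; for further cases it may hold less often.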